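`N#C[C:8]1=[C:1](C#N)[C@@H:4]2[CH2:5][CH2:6][C@H:11]1[CH:7]=[C:10]2c1ccccc1Cl`

How different is the barrier of this step at two levels of theory, and what do I allow for on a next step of its kind?

Cyano groups sit on C1 and C8, and an ortho-chlorophenyl group sits on C10, in the reaction as drawn: `N#C[C:8]1=[C:1](C#N)[C@@H:4]2[CH2:5][CH2:6][C@H:11]1[CH:7]=[C:10]2c1ccccc1Cl>>N#C[c:8]1[c:1](C#N)[cH:4][c:10](-c2ccccc2Cl)[cH:7][cH:11]1.[CH2:5]=[CH2:6]`. As drawn, from left to right, this step is a retro-Diels-Alder loss of an alkene from a bicyclooctadiene to an arene.

Let us take the reactant apart slowly. C4 and C11 are its two bridgeheads, each a ring carbon with one hydrogen, and three bridges of two carbons each join them. One bridge is the pair C1 and C8, joined by a double bond, each carbon carrying its cyano group. Another is the pair C10 and C7, also joined by a double bond; C10 carries the aryl ring, and C7 carries one hydrogen. The chlorine stands on the aryl carbon next to the one bonded to C10. The remaining bridge is C5 and C6, two methylene carbons joined by a single bond.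

Now look at the bridgeheads. C4 is bonded to C1, C10 and C5, so both of its alkene neighbours bear a substituent. C11 is bonded to C8, C7 and C6, so one alkene neighbour bears a cyano group and the other a hydrogen.

Two bonds break: C4-C5 and C11-C6. C6-C5 rises to a double bond, and that pair of carbons leaves as ethene, `C=C`. None of the bonds to the cyano groups or the aryl ring changes. What remains is `N#C[c:8]1[cH:11][cH:7][c:10](-c2ccccc2Cl)[cH:4][c:1]1C#N`, with a new benzene ring made of C1, C4, C10, C7, C11 and C8. C4-C1, C4-C10, C8-C11 and C11-C7 gain double-bond character. In that ring, C1 and C8 bear the cyano groups, C10 bears the aryl ring, and C4, C7 and C11 each bear one hydrogen.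

On geometries from B3LYP-D3(BJ)/def2-SVP throughout: electronic energies in the gas phase, with barriers from the reactant at its lowest located minimum. -2.5 kcal/mol: by so much this step's barrier moves from B3LYP-D3(BJ)/def2-SVP, 31.1 kcal/mol, to B3LYP-D3(BJ)/def2-TZVP, 28.6 kcal/mol. Over 112 steps of the class, computed alike, that change has a median of -2.5 kcal/mol; its middle eight tenths run from -2.8 kcal/mol to -2.1 kcal/mol: this step lies inside that span. Add the class's median to a barrier at B3LYP-D3(BJ)/def2-SVP: in eight of ten or more of these steps the sum lay within 0.4 kcal/mol of the barrier at B3LYP-D3(BJ)/def2-TZVP; on a next step of the class allow for as much. For this step the sum is 28.6 kcal/mol and the barrier at B3LYP-D3(BJ)/def2-TZVP 28.6 kcal/mol: 0.0 kcal/mol apart, within the allowance; without the median added the miss is 2.5 kcal/mol; this step is one of the 112 steps counted. On the same geometries the more reliable ωB97M-V/def2-TZVP gives this step a barrier of 37.2 kcal/mol.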